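On seeing `[C@@H]1([N:4](CC2CCOCC2)CCC[CH2:6][Br:2])CC[C@@](C(C)C)(C1)C(NCc1cc(cc(c1)C(F)(F)F)C(F)(F)F)=O>>c1(cc(C(F)(F)F)cc(c1)C(F)(F)F)CNC([C@]1(CC[C@@H]([N+:4]2(CCC[CH2:6]2)CC2CCOCC2)C1)C(C)C)=O.[Br-:2]`, the forecaster reasoned that a neutral molecule would become an ion pair and that the transition state would have to pay for charge separation through electrostatic attraction alone. The step is a displacement of bromide by an amine of the same chain, which closes a ring. N4 carries a carbon of a cyclopentane ring, a tetrahydropyranylmethyl group and a four-carbon chain whose terminal carbon C6 bears Br2. Elsewhere the same ring bears an isopropyl group and an amide whose nitrogen carries a benzyl group with two trifluoromethyl groups. Two bonds change: N4-C6 forms and C6-Br2 breaks. The product holds a five-membered ring with a positively charged nitrogen, and bromide stands apart as an anion.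

The forecaster judged the closure of this ring to be easy. It thought bromide a soft, polarizable leaving group with a weak bond to carbon. The amine nitrogen was thought to be fairly electron-rich, and these features should lower the cost. The forecaster expected a price from the branched groups on nitrogen as it becomes four-coordinate. The short tether should prevent a linear approach, which would add a further cost. The forecaster reasoned that the amide proton might help the departing bromide if the chain folded suitably. That help should trim the barrier. From these terms the forecaster concluded on a single value for the barrier. For the geometry the forecaster reasoned that bromide would have to be well separated before the forming ammonium center could stabilize the charge. C6-Br2 should therefore be greatly stretched from its normal length. N4-C6 should be fairly advanced, and it should stay clearly longer than in the product.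

Behind energies and structures stands OrbMol v2, which is a neural network potential. The measure is gas-phase electronic energy, from the minimum at the start of the path, where nothing else is named. For the step as drawn, the calculation arrives at a barrier that comes to 26.0 kcal/mol. The blind forecast of 23.0 kcal/mol for the barrier lies 3.0 kcal/mol under the calculated value. The step as a whole carries a reaction energy of 0.0 kcal/mol from start to end of the path, where the products stay together as an ion pair. One initial conformer stands behind the barrier.

GFN2-xTB supplied the bond orders, of Wiberg's kind. The optimised structures give an N4-C6 bond order of 0.30 in the transition state and a C6-Br2 bond order of 0.58. For the leaving bromide, the reference is C6-Br2 measuring 1.95 Å in the path's first minimum. Against that stands C6-Br2 measuring 2.49 Å at the saddle point, and the forecast of 2.60 Å for C6-Br2 is 0.11 Å longer than the calculated value. The new ring bond comes next, with N4-C6 at 1.54 Å in the path's last minimum. Beside it stands N4-C6 measuring 2.07 Å in the transition structure. The forecast of 2.05 Å for N4-C6 is 0.02 Å shorter than the calculated value. The potential approximates ωB97M-V with def2-TZVPD.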